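Look first at what the forecaster had in hand: the structures, the bonds that change, the level and the medium. What was missing? Every number of the calculation. You start from the same place, with the step as drawn: `C[C:1]1=[C:3](F)[C@H:4]2CC[C@@H:8]1[C:2]2=[O:6]>>C[C:1]1=[CH:8]CC[CH:4]=[C:3]1F.[C-:2]#[O+:6]`. The step drawn here, read from left to right, is a cheletropic loss of carbon monoxide from a cyclic ketone to a diene.

Read the left side with me. C1 carries the methyl group and C3 carries the fluorine, and these two carbons share a double bond. C3 is joined to C4, and C1 is joined to C8. C4 and C8 are the bridgeheads: a saturated two-carbon bridge links them, and the carbonyl carbon C2 links them as a one-atom bridge. What must change to reach the right side? C4-C2 and C8-C2 break, and C2 leaves with O6 as carbon monoxide. C4-C3 and C1-C8 rise to double bonds, C2-O6 rises to a triple bond, and C3-C1 drops to a single bond. What remains is a six-membered ring with the fluorine and the methyl group on neighbouring carbons of a diene.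

Now put yourself in the forecaster's place. The forecaster reasoned that the pi electrons of the alkene would interact with the breaking bonds and ease the step. It also expected the escape of a small molecule to offset part of the cost of stretching two single bonds at once. The forecaster inferred a value for the barrier from these two thoughts. What about the lengths? Both bonds to C2 should be stretched past a normal single bond at the transition state. The forecaster reasoned that the fluorine near C4 would polarise the ring, and that C4-C2 should be the longer of the two. And the look of the transition state? The forecaster pictured a ring beginning to flatten with carbon monoxide still held close. The forecaster judged this transition state central.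

Now to the calculation. How high is the climb? First the terms: energies are given in free energy (low modes after Grimme, 1 M) at ωB97M-V/def2-TZVP//B3LYP-D3(BJ)/def2-SVP in the gas phase, unless something else is named, and a barrier is counted from the minimum at the reactant end of the path. The computed path has a barrier of 34.0 kcal/mol in free energy (low modes after Grimme, 1 M) above the minimum at the reactant end of the path at ωB97M-V/def2-TZVP//B3LYP-D3(BJ)/def2-SVP in the gas phase. The blind forecast of 27.0 kcal/mol for the barrier in free energy (low modes after Grimme, 1 M) above the minimum at the reactant end of the path at ωB97M-V/def2-TZVP//B3LYP-D3(BJ)/def2-SVP in the gas phase was 7.0 kcal/mol too low. For the whole step the calculation then has a reaction energy in free energy (low modes after Grimme, 1 M) between the minima at the two ends of the path at ωB97M-V/def2-TZVP//B3LYP-D3(BJ)/def2-SVP in the gas phase that comes to -2.2 kcal/mol.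

What do the two breaking bonds look like at the saddle point? On the path you go from C4-C2 measuring 1.55 Å at the reactant end of the path to C4-C2 measuring 2.16 Å at the transition state. The forecast of 2.12 Å for C4-C2 was 0.04 Å too short, which counts as a hit. The other bridge bond goes from C8-C2 measuring 1.54 Å at the reactant end of the path to C8-C2 measuring 2.01 Å at the transition state. The forecast of 2.04 Å for C8-C2 was 0.03 Å too long, which counts as a hit.

How far have the bonds changed by then? The charges are IAO charges and the bond orders are of Wiberg's kind, in the IAO basis, at B3LYP-D3(BJ)/def2-SVP. Along the path the bonds change in one stage. For the ring bonds the saddle point shows C4-C3 with a bond order of 1.37 at the transition state, C1-C8 with a bond order of 1.33 and C3-C1 with a bond order of 1.34. The carbonyl unit shows C2-O6 with a bond order of 2.20. For the carbonyl carbon itself the calculation has 0.40 e on C2 at the reactant end of the path, then 0.18 e on C2 at the transition state. At the bridge, the bond order of C4-C2 at the transition state, 0.37, is smaller than that of C8-C2, 0.45. C4-C2 stands at 60% of its change in bond order at the transition state, and C8-C2 stands at 51% of its change in bond order. The two breaking bonds have made 55% of their change in bond order on average. On the look of the saddle point, the blind forecast that the transition state would be central holds: this is a central transition state.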